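Take `C=CC[N+:4](=[CH2:2])[O-:3].CC(=O)O[CH:6]=[CH2:9]>>C=CC[N:4]1[CH2:2][C@@H:6](OC(C)=O)[CH2:9][O:3]1` and start from the bonds that have to be made and broken. As drawn, from left to right, this step is a 1,3-dipolar cycloaddition of a nitrone to an alkene. Two bonds have to be made, C2-C6 and O3-C9. On the other side of the ledger, C2-N4 drops to a single bond, and C6-C9 drops to a single bond. N4 and O3 are joined by a single line on both sides of the drawing.

The left-hand molecule, `C=CC[N+:4](=[CH2:2])[O-:3]`, carries its reacting atoms in a row: the methylene carbon C2, double-bonded to N4, and then O3, singly bonded to N4. As drawn, N4 bears the plus charge and O3 the minus charge. N4 also holds an allyl group, a chain of three carbons ending in a terminal double bond, and that group stands outside the change. The right-hand molecule, `[CH2:9]=[CH:6]OC(C)=O`, is vinyl acetate. Its double bond runs between C6 and C9. C6 is the inner carbon, with one hydrogen and the oxygen of the acetate group, and C9 is the methylene end. So the drawing joins the methylene carbon of the left-hand molecule to the acetate-bearing carbon, and the oxygen to the methylene end.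

At the saddle point the reacting atoms form a ring of five atoms, and its shape is exo. The product has a new ring of five atoms, made up of N4, C2, C6, C9 and O3. Both formal charges are gone, N4 now bears the allyl group as a neutral nitrogen, and C6 is a drawn stereocentre carrying the acetate group.

Electronic energies in the gas phase, barriers from the separated molecules; both levels on geometries from B3LYP-D3(BJ)/def2-SVP. Between M06-2X/def2-TZVP and ωB97M-V/def2-TZVP this step's barrier moves by -0.8 kcal/mol: from 14.0 kcal/mol to 13.2 kcal/mol. For that change the class's median is -0.7 kcal/mol over 299 steps computed alike; eight of ten lie between -1.3 kcal/mol and -0.2 kcal/mol; this step lies inside that span. Add the class's median to a barrier at M06-2X/def2-TZVP: in eight of ten or more of these steps the sum lay within 0.6 kcal/mol of the barrier at ωB97M-V/def2-TZVP; on a next step of the class allow for as much. On this step itself 14.0 kcal/mol with the median added gives 13.3 kcal/mol, 0.1 kcal/mol from the 13.2 kcal/mol at ωB97M-V/def2-TZVP: within that allowance.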